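`C[C:1](C)=[O+:5][O-:7].COC(=O)CC[OH:6]>>COC(=O)CC[O:6][C:1](C)(C)[O:5][OH:7]`

`C[C:1](C)=[O+:5][O-:7].C1COC(C[OH:6])O1>>C[C:1](C)([O:5][OH:7])[O:6]CC1OCCO1`

The two reactions shown share their class: either one, taken from left to right as drawn, is an addition of the O-H bond of a single water or alcohol molecule across a carbonyl oxide, computed in the gas phase.

Same in both the (methoxycarbonyl)methyl member and the 1,3-dioxolan-2-yl member: the left-hand side pairs one carbonyl oxide, with two methyl groups on C1, a C1-O5 double bond, a positive charge on O5 and a negative charge on O7, with an alcohol whose hydroxyl is O6-H6. Also the same in both: the right-hand side is a single molecule, in which C1 carries O5 and O6, and O5 carries O7. C1-O6 forms and O7-H6 forms. O6-H6 breaks. C1-O5 drops to a single bond, and the charges on O5 and O7 are gone.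

The change from one member to the other is one group on the alcohol. In the (methoxycarbonyl)methyl member it is a methylene carrying a methyl ester. In the 1,3-dioxolan-2-yl member it is a five-membered ring of three carbons and two oxygens, attached through the carbon between the ring oxygens. On both sides of each reaction the group stands on the methylene carbon bonded to O6. It sits on no atom whose bonds change and next to none: one methylene carbon lies between it and O6.

The level B3LYP-D3(BJ)/def2-SVP and the gas phase are common to the four reaction energies; a reaction energy is, for both members, the difference between the separate, relaxed molecules of the two sides, left-hand side subtracted from right-hand side; the same structures, optimised at B3LYP-D3(BJ)/def2-SVP, are used for both kinds of energy, and the harmonic frequencies come from that level; reaction energies are ranked with their signs, the more negative being the lower, and not ranked at 1.0 kcal/mol or less apart; the conditions behind a free energy are an ideal gas at 1 atm for each molecule, and 298.15 K; a product that is one molecule has less free motion than the two reactants had, and only the free energy counts that loss of entropy.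

In electronic energy the reaction energy of the (methoxycarbonyl)methyl member is -43.8 kcal/mol and that of the 1,3-dioxolan-2-yl member -47.7 kcal/mol; the 1,3-dioxolan-2-yl member's reaction energy is the lower of the two, by 3.9 kcal/mol.

The (methoxycarbonyl)methyl member has a reaction energy of -26.7 kcal/mol in free energy, the 1,3-dioxolan-2-yl member one of -30.7 kcal/mol, so that the 1,3-dioxolan-2-yl member lies 4.0 kcal/mol lower.

On paper, the 1,3-dioxolan-2-yl member's reaction forwards and the (methoxycarbonyl)methyl member's backwards add up to an exchange, whose energy is the 1,3-dioxolan-2-yl member's reaction energy less the (methoxycarbonyl)methyl member's.

On going from electronic energy to free energy the reaction energy of the (methoxycarbonyl)methyl member shifts by +17.1 kcal/mol, the one of the 1,3-dioxolan-2-yl member by +17.0 kcal/mol; that takes the difference from -3.9 kcal/mol to -4.0 kcal/mol: a change of 0.1 kcal/mol.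

In this class, where 156 pairs of 119 reactions are counted, this change of the kind of energy shifts a reaction energy by 15.4 kcal/mol and the difference within a pair by 0.6 kcal/mol, median sizes; in eight pairs out of ten the difference changes by at most 1.3 kcal/mol; a lower member is named in electronic energy in 99 pairs; in free energy that member stays lower in 90, gives way in 1, and the call is too close in 8; the pairs counted for the class include this pair.

Given a further pair from this class, take the difference in free energy to be its value in electronic energy: within 1.3 kcal/mol of that value eight times out of ten; the ranking is kept in 90 of 99 ranked pairs; for a single reaction energy the median shift is 15.4 kcal/mol: at least twice a difference's 0.6 kcal/mol; the 1.3 kcal/mol reflects how the differences scatter, not how accurate the harmonic treatment is.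

This pair: a change of 0.1 kcal/mol in the difference, within the 1.3 kcal/mol that covers eight pairs in ten; in electronic energy as in free energy, the lower reaction energy belongs to the 1,3-dioxolan-2-yl member.

How often such an estimate holds was counted on some computed cases of the class; for further cases it may hold less often.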